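A: On seeing `CCC[C@@H:4]([CH:5]=[CH2:2])[N+:9](C)(C)[O-:8]>>CCC/[CH:4]=[CH:5]/[CH2:2][O:8][N:9](C)C`, the forecaster thought of O8 as a strong nucleophile.

B: The step drawn here, read from left to right, is a [2,3]-Meisenheimer rearrangement of an allylic amine oxide. What can be read off the drawing alone?

A: C4 carries the propyl group and is bonded to N9. N9 carries two methyl groups and O8, with a formal positive charge on N9 and a formal negative charge on O8. C5 joins C4 to the terminal carbon C2. As drawn, C2-O8 forms, C4-N9 breaks, C2-C5 drops to a single bond and C5-C4 rises to a double bond. The product has no formal charges.

B: What did the forecaster make of the energy?

A: The forecaster reasoned that a neutral product should be reached from a charged nitrogen-oxygen pair. It also expected the new double bond to be more substituted and more stable than the terminal one. The forecaster concluded that this driving force should help to keep the barrier down. It argued that the positive quaternary nitrogen would weaken C4-N9, and that this should keep the barrier down as well.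

B: And the shape of the transition state?

A: The forecaster judged that the methyl groups on N9 and the propyl-bearing C4 would let C4-N9 stretch readily. It expected C2-O8 to remain longer than a covalent carbon-oxygen bond. It assumed that C4-N9 would be only partly broken. The forecaster concluded that the two partial bonds would have advanced about equally, and that the transition state would be central.

B: Then to the calculation. On what footing do its energies stand?

A: The setting, unless another is named: electronic energy, ωB97M-V/def2-TZVP//B3LYP-D3(BJ)/def2-SVP, the gas phase, with a barrier measured from the minimum at the reactant end of the path.

B: How high is the step?

A: The calculation gives a barrier of 17.9 kcal/mol at ωB97M-V/def2-TZVP//B3LYP-D3(BJ)/def2-SVP in the gas phase, in electronic energy, above the minimum at the reactant end of the path. The blind forecast of 24.0 kcal/mol for the barrier in electronic energy above the minimum at the reactant end of the path at ωB97M-V/def2-TZVP//B3LYP-D3(BJ)/def2-SVP in the gas phase came out 6.1 kcal/mol too high.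

B: And how do the two ends of the path compare?

A: Between them stands a -16.0 kcal/mol reaction energy at ωB97M-V/def2-TZVP//B3LYP-D3(BJ)/def2-SVP in the gas phase, in electronic energy, between the minima at the two ends of the path.

B: Now the geometry, starting with the breaking bond.

A: The optimised path has C4-N9 measuring 1.57 Å at the reactant end of the path, against C4-N9 measuring 2.13 Å at the transition state. The forecast of 2.15 Å for C4-N9 came out 0.02 Å too long, which counts as a hit.

B: What about the forming bond?

A: The path ends with C2-O8 measuring 1.42 Å at the product end of the path, against C2-O8 measuring 2.26 Å at the transition state. The forecast of 2.05 Å for C2-O8 came out 0.21 Å too short.

B: Lengths alone leave the electrons out. How are bonds and charges counted here?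

A: By bond order is meant the Wiberg bond order in the IAO basis, by charge the IAO charge, at B3LYP-D3(BJ)/def2-SVP.

B: Start with the oxygen and the nitrogen.

A: Oxygen goes in with -0.71 e on O8 at the reactant end of the path, set beside -0.49 e on O8 at the transition state. Nitrogen has 0.28 e on N9 at the reactant end of the path, set beside 0.17 e on N9 at the transition state.

B: And the two carbons that change partners?

A: The terminal carbon has -0.25 e on C2 at the reactant end of the path, set beside -0.20 e on C2 at the transition state. The propyl-bearing carbon has -0.02 e on C4 at the reactant end of the path, set beside -0.09 e on C4 at the transition state.

B: What do the bonds look like at the saddle point?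

A: The calculation shows a C2-O8 bond order of 0.27 and a C4-N9 bond order of 0.37. In the carbon chain it shows a C5-C4 bond order of 1.35 and a C2-C5 bond order of 1.60.

B: How far has each of the two main bonds come?

A: C2-O8 stands at 27% of its change in bond order, and C4-N9 stands at 57% of its change in bond order. On average the two forming and breaking bonds stand at 42% of their change in bond order. At the transition state, C4-N9 is further along than C2-O8, and the structure has a synchronicity of 0.64 at the transition state. The two bonds have thus advanced less equally than the forecaster expected.

B: What, then, is the position of the saddle point on the path?

A: The blind forecast that the transition state would be central holds: this is a central transition state.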